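`FC(F)[C:7]([CH:9]=[C:6]=[O:2])=[O:8].C[C:10](C(F)(F)F)=[O:4]`

The forecaster pictured a four-atom unit from O8 through C7 and C9 to C6 and a two-atom unit of C10 and O4 in `FC(F)[C:7]([CH:9]=[C:6]=[O:2])=[O:8].C[C:10](C(F)(F)F)=[O:4]>>C[C@@:10]1(C(F)(F)F)[O:8][C:7](C(F)F)=[CH:9][C:6](=[O:2])[O:4]1`. As drawn, from left to right, this step is a [4+2] cycloaddition of an alpha-oxoketene with a carbonyl compound to a 1,3-dioxin-4-one. Partner A is `[O:2]=[C:6]=[CH:9][C:7](=[O:8])C(F)F`, which bears O2, C6, C7, O8 and C9, and partner B is `C[C:10](=[O:4])C(F)(F)F`, which bears O4 and C10.

What can be read from the drawing alone? Two bonds form: O8-C10 and C6-O4. C7-C9 rises to a double bond. O8-C7, C9-C6 and C10-O4 each drop to a single bond. The product as drawn holds a six-membered ring. Three things remain unknown: the height of the barrier, the length of each forming bond at the transition state, and the place of the transition state on the path.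

The forecaster judged C6 to be the most electrophilic site, helped by the acyl group with its difluoromethyl substituent. The forecaster reasoned that the trifluoromethyl group draws down the lone pairs of O4. C6-O4 should still be the shorter of the two forming bonds at the transition state. The forecaster argued that O8 is a weak nucleophile, and that the trifluoromethyl group should help by making C10 electrophilic. O8-C10 would stay the longer bond. A bimolecular step should pay an entropic cost in free energy, and the electronic part should be small. The forecaster concluded that one advanced bond and one long bond would make the transition state central.

Each of these claims needs a number, and the height of the climb comes first. Barriers are counted from the separated molecules; unless something else is named they are given in free energy (low modes after Grimme, 1 atm), in the gas phase, at ωB97M-V/def2-TZVP//B3LYP-D3(BJ)/def2-SVP. The calculation gives a barrier of 18.4 kcal/mol in free energy (low modes after Grimme, 1 atm) above the separated molecules at ωB97M-V/def2-TZVP//B3LYP-D3(BJ)/def2-SVP in the gas phase. The blind forecast of 20.0 kcal/mol for the barrier in free energy (low modes after Grimme, 1 atm) above the separated molecules at ωB97M-V/def2-TZVP//B3LYP-D3(BJ)/def2-SVP in the gas phase came out 1.6 kcal/mol too high, which counts as a hit. And what waits at the end of the path? Next comes a reaction energy of -9.3 kcal/mol in free energy (low modes after Grimme, 1 atm) between the separate, relaxed molecules of the two sides at ωB97M-V/def2-TZVP//B3LYP-D3(BJ)/def2-SVP in the gas phase.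

How long are the forming bonds at the saddle point? The optimised structure has an O8-C10 distance of 2.04 Å at the transition state. The forecast of 2.20 Å for O8-C10 came out 0.16 Å too long. The second new bond stands at a C6-O4 distance of 1.99 Å. The forecast of 1.80 Å for C6-O4 came out 0.19 Å too short. Once the ring has closed, the same two bonds show an O8-C10 distance of 1.43 Å at the product end of the path and a C6-O4 distance of 1.39 Å.

What does it cost to bring each partner to its shape at the saddle point? The electronic distortion energy of partner B at B3LYP-D3(BJ)/def2-SVP in the gas phase, 6.1 kcal/mol, is smaller than that of partner A, 13.5 kcal/mol. Against this cost stands an electronic interaction energy of -23.9 kcal/mol between the two distorted partners at the transition state at B3LYP-D3(BJ)/def2-SVP in the gas phase.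

Which orbitals could the partners use? The frontier levels offer two pairings, with a gap of 6.0 eV from the HOMO of partner A to the LUMO of partner B at B3LYP-D3(BJ)/def2-SVP and a gap of 5.8 eV from the HOMO of partner B to the LUMO of partner A at B3LYP-D3(BJ)/def2-SVP.

Does charge pass from one partner to the other? The bond orders are of Wiberg's kind, in the IAO basis and the charges are IAO charges, at B3LYP-D3(BJ)/def2-SVP. The saddle point carries a net charge of -0.01 e on partner A at the transition state and a net charge of 0.01 e on partner B at the transition state.

One question is left: how far have the bonds come? The two new bonds have a bond order of 0.25 for O8-C10 at the transition state and a bond order of 0.26 for C6-O4. Among the bonds already present, the saddle point has a bond order of 1.30 for C7-C9, a bond order of 1.55 for O8-C7 and a bond order of 1.37 for C9-C6. O8-C10 has made 26% of its change in bond order, and C6-O4 has made 27% of its change in bond order. C6-O4 and O8-C10 are about equally far along at the transition state, with a synchronicity of 0.98 at the transition state. The blind forecast that the transition state would be central does not hold: the transition state is early.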